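Let's put the reaction on the board and look at what hangs on each reacting atom. We take the ethoxycarbonyl member as our drawing: `CC(=O)[CH:7]=[N+:5]=[N-:6].CCOC(=O)C[C:2]#[CH:1]>>CCOC(=O)C[C:2]1=[CH:1][C@@H:7](C(C)=O)[N:5]=[N:6]1`. On the left stands the diazo compound `CC(=O)[CH:7]=[N+:5]=[N-:6]`, the partner that all four members share. Its C7 carries one hydrogen and an acetyl group, and it is bonded to N5, with N6 at the other end of the chain. The alkyne partner `[CH:1]#[C:2]CC(=O)OCC` has a hydrogen on C1. Its C2 carries a methylene group, and that methylene carries the ethoxycarbonyl group.

What do all four members have in common? C7-C1 forms and N6-C2 forms, two new bonds that close C7, N5, N6, C2 and C1 into a ring of five atoms. C7-N5 drops to a single bond in the drawn product. The triple bond C1-C2 of the alkyne is drawn as a double bond in the ring, and the formal charges on N5 and N6 are gone from the drawing.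

What differs from member to member? One position: the group on the methylene next to C2. The diazo side stays as it is, and a methylene stands between the varied group and C2. In the 3-pyridyl member the alkyne is `C#CCc1cccnc1`, in the oxazol-2-yl member it is `C#CCc1ncco1`, and in the 3-furyl member it is `C#CCc1ccoc1`.

As drawn, these sort into two groups. The ethoxycarbonyl member puts a carbonyl carbon on the methylene, at the head of an open chain that ends in an ethyl group. The other three put a ring carbon there. The 3-pyridyl ring has six atoms, one of them nitrogen, and that nitrogen is one atom removed from the carbon on the methylene. The 3-furyl ring has five atoms, one of them oxygen, also one atom removed from that carbon. The oxazol-2-yl ring has five atoms too, and here oxygen and nitrogen are both bonded directly to the carbon on the methylene.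

That leaves three questions for the board. How high is the climb for each member? What does each ring closure come to in energy? And what do the two new bonds look like at the transition state?

We start with the energies: the level is ωB97M-V/def2-TZVP//B3LYP-D3(BJ)/def2-SVP in the gas phase, the energies are given in electronic energy and a barrier is counted from the separated molecules, unless something else is named. Setting the ethoxycarbonyl group beside the 3-pyridyl ring, the barrier in electronic energy above the separated molecules at ωB97M-V/def2-TZVP//B3LYP-D3(BJ)/def2-SVP in the gas phase for the ethoxycarbonyl member, 15.4 kcal/mol, is lower than that for the 3-pyridyl member, 16.8 kcal/mol. Setting the two rings of five atoms side by side, the barrier in electronic energy above the separated molecules at ωB97M-V/def2-TZVP//B3LYP-D3(BJ)/def2-SVP in the gas phase for the oxazol-2-yl member, 15.9 kcal/mol, is lower than that for the 3-furyl member, 17.0 kcal/mol. Across all four members the calculation finds a range of 1.6 kcal/mol between the lowest and the highest value of the barrier in electronic energy above the separated molecules at ωB97M-V/def2-TZVP//B3LYP-D3(BJ)/def2-SVP in the gas phase in the series.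

Now one other quantity at a time, beginning with the energy of the whole ring closure. Does it move from member to member along with the barrier? The ethoxycarbonyl ring closure comes with a reaction energy of -52.3 kcal/mol in electronic energy between the separate, relaxed molecules of the two sides at ωB97M-V/def2-TZVP//B3LYP-D3(BJ)/def2-SVP in the gas phase for the ethoxycarbonyl member. Beside it we write a reaction energy of -50.9 kcal/mol in electronic energy between the separate, relaxed molecules of the two sides at ωB97M-V/def2-TZVP//B3LYP-D3(BJ)/def2-SVP in the gas phase for the 3-pyridyl member. Then comes a reaction energy of -51.9 kcal/mol in electronic energy between the separate, relaxed molecules of the two sides at ωB97M-V/def2-TZVP//B3LYP-D3(BJ)/def2-SVP in the gas phase for the oxazol-2-yl member. The board also takes a reaction energy of -51.3 kcal/mol in electronic energy between the separate, relaxed molecules of the two sides at ωB97M-V/def2-TZVP//B3LYP-D3(BJ)/def2-SVP in the gas phase for the 3-furyl member.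

Next we look at the geometry of the reacting ring, and we want the two new bonds, C7-C1 and N6-C2, in each member. The optimised structures show lengths of 2.19 Å for C7-C1 and 2.27 Å for N6-C2 at the transition state of the ethoxycarbonyl member. Beside these stand lengths of 2.20 Å for C7-C1 and 2.26 Å for N6-C2 at the transition state of the 3-pyridyl member. Two further sets complete the column: lengths of 2.19 Å for C7-C1 and 2.26 Å for N6-C2 at the transition state of the oxazol-2-yl member, and lengths of 2.20 Å for C7-C1 and 2.26 Å for N6-C2 at the transition state of the 3-furyl member.

Distances are one measure and bond orders are another, and bond orders are Wiberg bond orders in the IAO basis, at B3LYP-D3(BJ)/def2-SVP. How far has each new bond come on that measure? C7-C1 stands at 32% of its change in bond order at the transition state of the ethoxycarbonyl member, and N6-C2 stands at 25% of its change in bond order. C7-C1 stands at 31% of its change in bond order at the transition state of the 3-pyridyl member, and N6-C2 stands at 25% of its change in bond order. C7-C1 stands at 32% of its change in bond order at the transition state of the oxazol-2-yl member, and N6-C2 stands at 25% of its change in bond order. C7-C1 stands at 31% of its change in bond order at the transition state of the 3-furyl member, and N6-C2 stands at 25% of its change in bond order. As for the place on the path, the transition state is early in all four members.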